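`O=C/[CH:9]=[CH:2]\[O:6][CH2:4][C:5]#[CH:7]`

Which number is the barrier of this step, when one saddle point can be quoted in several ways?

Let us start with the drawing, and take the groups in turn. An aldehyde group sits on C9. C9 is doubly bonded to C2, and C2 carries the ether oxygen O6. O6 is joined to the methylene carbon C4, and C4 bears the alkyne carbons C5 and C7, with C7 at the end of the chain.

Now the whole step: `O=C/[CH:9]=[CH:2]\[O:6][CH2:4][C:5]#[CH:7]>>O=C[C@@H:9]([CH:7]=[C:5]=[CH2:4])[CH:2]=[O:6]`. As drawn, from left to right, this step is a propargyl Claisen-type [3,3]-sigmatropic rearrangement to an allene.

Read across the arrow. The new bond C9-C7 forms and O6-C4 breaks. C2-O6 rises to a double bond, C4-C5 rises to a double bond, C5-C7 drops from a triple to a double bond, and C9-C2 drops to a single bond. The reacting atoms form a ring of six atoms at the transition state, where the aldehyde group on C9 is turned s-trans to the reacting C9-C2 double bond. C9 ends up bearing two carbonyl groups and the allene chain of C7, C5 and C4.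

Four questions are open. How high is the saddle point? From which minimum is it counted? What happens when the level is changed on fixed geometries? What does a continuum medium do?

We need a convention before any energy: unless something else is named, an energy here is an electronic energy at ωB97M-V/def2-TZVP on geometries from B3LYP-D3(BJ)/def2-SVP in the gas phase, and a barrier is counted from the reactant at its lowest located minimum. The saddle point of this step stands at a 31.5 kcal/mol barrier in electronic energy above the reactant at its lowest located minimum at ωB97M-V/def2-TZVP//B3LYP-D3(BJ)/def2-SVP in the gas phase.

One molecule rearranges here, so the count involves no separated partners. A second starting point does exist: the minimum that the path itself reaches. The path yields a 31.5 kcal/mol barrier in electronic energy above the minimum at the reactant end of the path at ωB97M-V/def2-TZVP//B3LYP-D3(BJ)/def2-SVP in the gas phase.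

Next, hold the structures still and vary the level. Keeping the structures of the saddle point and of the minima on both sides as B3LYP-D3(BJ)/def2-SVP gave them, the barrier in electronic energy above the reactant at its lowest located minimum in the gas phase is 27.6 kcal/mol at B3LYP-D3(BJ)/def2-SVP, 25.0 kcal/mol at B3LYP-D3(BJ)/6-31G(d), 26.4 kcal/mol at B3LYP-D3(BJ)/def2-TZVP, 28.1 kcal/mol at PBE0-D3(BJ)/def2-TZVP and 31.5 kcal/mol at ωB97M-V/def2-TZVP. Take the changes one at a time. To begin with, in electronic energy in the gas phase, the change from B3LYP-D3(BJ)/def2-SVP to B3LYP-D3(BJ)/6-31G(d)//B3LYP-D3(BJ)/def2-SVP lowers the barrier, counted from the reactant at its lowest located minimum, by 2.6 kcal/mol. Next, in electronic energy in the gas phase, the change from B3LYP-D3(BJ)/def2-SVP to B3LYP-D3(BJ)/def2-TZVP//B3LYP-D3(BJ)/def2-SVP lowers the barrier, counted from the reactant at its lowest located minimum, by 1.2 kcal/mol. Then, in electronic energy in the gas phase, the change from B3LYP-D3(BJ)/def2-SVP to PBE0-D3(BJ)/def2-TZVP//B3LYP-D3(BJ)/def2-SVP moves the barrier, counted from the reactant at its lowest located minimum, by 0.5 kcal/mol, which counts as about the same.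

The medium comes last, with four continuum models to try. Going from the gas phase to a conductor-like polarizable continuum model of acetonitrile at B3LYP-D3(BJ)/def2-SVP, in electronic energy, raises the barrier, counted from the reactant at its lowest located minimum, by 1.3 kcal/mol. Going from the gas phase to the SMD (solvation model based on density) continuum model of acetonitrile at B3LYP-D3(BJ)/def2-SVP, in electronic energy, moves the barrier, counted from the reactant at its lowest located minimum, by 1.0 kcal/mol, which counts as about the same. Going from the gas phase to a conductor-like polarizable continuum model of toluene at B3LYP-D3(BJ)/def2-SVP, in electronic energy, moves the barrier, counted from the reactant at its lowest located minimum, by 0.6 kcal/mol, which counts as about the same. Going from the gas phase to the SMD (solvation model based on density) continuum model of toluene at B3LYP-D3(BJ)/def2-SVP, in electronic energy, moves the barrier, counted from the reactant at its lowest located minimum, by 0.1 kcal/mol, which counts as about the same.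

Where does the step lead? The step has a reaction energy in electronic energy between the minima at the two ends of the path at B3LYP-D3(BJ)/def2-SVP in the gas phase that comes to -17.1 kcal/mol. It also has a reaction energy in electronic energy between the minima at the two ends of the path at ωB97M-V/def2-TZVP//B3LYP-D3(BJ)/def2-SVP in the gas phase that comes to -17.1 kcal/mol.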